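You start with what the drawing gives you. In the six-membered ring of `N#Cc1cccc(-[c:6]2[n:9][n:8][cH:5][n:11][n:10]2)c1`, C6 carries an aryl ring with a cyano group, C5 carries only a hydrogen, and four nitrogens fill the other ring positions. Each of C5 and C6 has two ring nitrogens next to it. In `[CH:4]#[C:2]C`, C2 carries the methyl group and C4 a hydrogen, and these two carbons share the triple bond. Here is the step as drawn: `N#Cc1cccc(-[c:6]2[n:9][n:8][cH:5][n:11][n:10]2)c1.C[C:2]#[CH:4]>>C[C:2]1=[CH:4][C@@:6]2(c3cccc(C#N)c3)[N:9]=[N:8][C@@H:5]1[N:11]=[N:10]2`. The step drawn here, read from left to right, is a Diels-Alder reaction of an azine with an alkyne.

What must change? C6-C4 forms and C5-C2 forms, two new carbon-carbon bonds. In the adduct, C5 and C6 are joined by three bridges: C4 and C2, N9 and N8, N11 and N10. N9-N8 and N10-N11 are drawn as double bonds there, and so is C4-C2.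

What would you look for? The forecaster reasoned that both bonds would form in a single event with no intermediate on the way. It reasoned that the methyl group should make C4 the more nucleophilic end. It reasoned that the aryl group should make C6 the most electrophilic ring carbon. The forecaster concluded that C6-C4 would therefore change before C5-C2. The forecaster argued that a strongly exothermic reaction should have an early transition state. The forecaster judged that propyne would be a moderately slow partner for this ring, and it guessed a value for the barrier from that.

Now for the path itself. The setting, unless another is named: electronic energy, B3LYP-D3(BJ)/def2-SVP, the gas phase, with a barrier measured from the complex of the two partners. The bond orders are of Wiberg's kind, in the IAO basis and the charges are IAO charges. Look at C6-C4 and C5-C2: once 4% of the stretch of the path in which the bonds change lies behind, the electronic energy at B3LYP-D3(BJ)/def2-SVP in the gas phase has come to 10.1 kcal/mol above the complex of the two partners; C6-C4 measures 2.56 Å (bond order 0.06), C5-C2 measures 2.61 Å (0.06).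

Where does the transition state lie? 44% of the stretch of the path in which the bonds change lies before the transition state. On its position, the blind forecast that the transition state would be early holds: at the transition state the two forming bonds stand, on average, at 33% of their change in bond order; under 40% counts as early and over 60% as late, so it is early; the per cent of the stretch measures something else, the place on the way.

How do the two forming bonds stand at that saddle point? At the transition state, C5-C2 and C6-C4 are about equally far along. Taken bond by bond, C6-C4 has made half of its change by 57% of the stretch of the path in which the bonds change, and C5-C2 has made half of its change by 56% of that stretch. Concerning the sequence, the blind forecast that C6-C4 would change before C5-C2 along the path stays open: the calculation does not settle it.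

How high is the barrier? The calculation gives a 22.3 kcal/mol barrier above the complex of the two partners, in electronic energy at ωB97M-V/def2-TZVP//B3LYP-D3(BJ)/def2-SVP in the gas phase. The path itself shows a 21.0 kcal/mol barrier above the complex of the two partners, in electronic energy at B3LYP-D3(BJ)/def2-SVP in the gas phase. The blind forecast of 19.0 kcal/mol for the barrier in electronic energy above the complex of the two partners at B3LYP-D3(BJ)/def2-SVP in the gas phase came out 2.0 kcal/mol too low, which counts as a hit.

How many stages does the path run in? The blind forecast that the path would run in one stage holds: the path runs in one stage.

Return to C6-C4 and C5-C2 on the descent: once 75% of the stretch of the path in which the bonds change lies behind, the electronic energy at B3LYP-D3(BJ)/def2-SVP in the gas phase has come to 1.3 kcal/mol above the complex of the two partners; C6-C4 measures 1.84 Å (bond order 0.74), C5-C2 measures 1.79 Å (0.76). At 75% of that stretch the path is not yet at its end: the energy there lies 29.9 kcal/mol above the minimum at the product end of the path. The whole step has a reaction energy of -28.6 kcal/mol between the minima at the two ends of the path, in electronic energy at B3LYP-D3(BJ)/def2-SVP in the gas phase.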